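`CO[C:10]1=[C:5](C)[C@:9]2(C)[CH:4]=[CH:8][C@H:7]1[C:11](=O)[O:6]2`

Read as drawn, the reactant is a bridged bicycle. C10 carries the methoxy group and is doubly bonded to C5, which bears a methyl group. C9 is a bridgehead with a methyl group of its own, and it is bonded to C5, to C4 and to the ring oxygen O6. C7, the other bridgehead, bears one hydrogen and is bonded to C10, to C8 and to the carbonyl carbon C11. C4 and C8 share the second carbon-carbon double bond of the six-membered carbocycle. The lactone bridge, made up of O6 and C11, links the two bridgeheads.

The step under discussion is `CO[C:10]1=[C:5](C)[C@:9]2(C)[CH:4]=[CH:8][C@H:7]1[C:11](=O)[O:6]2>>CO[c:10]1[cH:7][cH:8][cH:4][c:9](C)[c:5]1C.O=[C:11]=[O:6]`. C7-C11 and C9-O6 break, the bridge departs, and the six ring carbons remain as the benzene ring of `COc1cccc(C)c1C`, beside `O=C=O`. As drawn, from left to right, this step is a retro-Diels-Alder loss of carbon dioxide from the bicyclic adduct of a 2-pyrone and an alkyne.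

From these structures one would expect the bridgehead carbon-oxygen bond and the carbon-carbon bond to the carbonyl carbon to lengthen easily. The forecaster reasoned that the methoxy group on C10 should help the cleavage at C7-C11. The forecaster reasoned that the methyl groups on C5 and C9 should slightly favour departure of the bridge. The forecaster expected the new benzene ring and the carbon dioxide molecule to drive the energy of the step, which should outweigh the two sigma bonds lost.

Quoting a barrier requires a convention. For what follows, the level is ωB97M-V/def2-TZVP//B3LYP-D3(BJ)/def2-SVP in the gas phase and the energies are given in electronic energy, unless something else is named; a barrier is counted from the reactant at its lowest located minimum. The calculation gives a barrier of 12.7 kcal/mol in electronic energy above the reactant at its lowest located minimum at ωB97M-V/def2-TZVP//B3LYP-D3(BJ)/def2-SVP in the gas phase. The blind forecast of 27.0 kcal/mol for the barrier in electronic energy above the reactant at its lowest located minimum at ωB97M-V/def2-TZVP//B3LYP-D3(BJ)/def2-SVP in the gas phase lies 14.3 kcal/mol over the calculated value.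

The starting point of the count comes next. Only one molecule stands on the left of the reaction, so no complex of two partners enters here. The reactant end of the path offers a starting point of its own, with a barrier of 12.7 kcal/mol in electronic energy above the minimum at the reactant end of the path at ωB97M-V/def2-TZVP//B3LYP-D3(BJ)/def2-SVP in the gas phase.

Now the level of theory. On the geometries optimised at B3LYP-D3(BJ)/def2-SVP, the saddle point's and those of the minima on both sides, the barrier in electronic energy above the reactant at its lowest located minimum in the gas phase comes to 8.6 kcal/mol at B3LYP-D3(BJ)/def2-SVP, 14.4 kcal/mol at M06-2X/6-31G(d), 10.6 kcal/mol at PBE0-D3(BJ)/def2-TZVP, 11.3 kcal/mol at ωB97X-D/6-311+G(d,p) and 12.7 kcal/mol at ωB97M-V/def2-TZVP. Each of these values can be set against the level of the geometries themselves. Going from B3LYP-D3(BJ)/def2-SVP to M06-2X/6-31G(d)//B3LYP-D3(BJ)/def2-SVP, in electronic energy in the gas phase, raises the barrier, counted from the reactant at its lowest located minimum, by 5.8 kcal/mol. Next, going from B3LYP-D3(BJ)/def2-SVP to PBE0-D3(BJ)/def2-TZVP//B3LYP-D3(BJ)/def2-SVP, in electronic energy in the gas phase, raises the barrier, counted from the reactant at its lowest located minimum, by 2.0 kcal/mol. Then, going from B3LYP-D3(BJ)/def2-SVP to ωB97X-D/6-311+G(d,p)//B3LYP-D3(BJ)/def2-SVP, in electronic energy in the gas phase, raises the barrier, counted from the reactant at its lowest located minimum, by 2.7 kcal/mol.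

What remains is where the step leads. The path ends with a reaction energy of -46.7 kcal/mol in electronic energy between the minima at the two ends of the path at ωB97M-V/def2-TZVP//B3LYP-D3(BJ)/def2-SVP in the gas phase. The same path shows a reaction energy of -52.7 kcal/mol in electronic energy between the minima at the two ends of the path at B3LYP-D3(BJ)/def2-SVP in the gas phase. The step delivers a reaction energy of -42.6 kcal/mol in electronic energy between the separate, relaxed molecules of the two sides at ωB97M-V/def2-TZVP//B3LYP-D3(BJ)/def2-SVP in the gas phase. The blind forecast of -48.0 kcal/mol for the reaction energy in electronic energy between the separate, relaxed molecules of the two sides at ωB97M-V/def2-TZVP//B3LYP-D3(BJ)/def2-SVP in the gas phase lies 5.4 kcal/mol under the calculated value.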